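Let us start with the drawing, `CO[C:1]1([C:2]#N)[NH:7][CH:9]1N`. We have a three-membered ring made of C1, N7 and C9. C1 bears a methoxy group and the cyano group, whose carbon is C2. C9 bears an amino group and one hydrogen. N7 is the ring nitrogen and keeps its own hydrogen.

Now the other end, `[H]/[N:7]=[C:1](/OC)[CH:9](N)[C:2]#N`. The small ring is gone. The cyano carbon C2 now stands on C9, next to the amino group, and C1 keeps only the methoxy group as a substituent. So we read off the changes one at a time. C9-C2 forms. C1-C2 breaks. C9-N7 breaks, which opens the ring. C1-N7 rises to a double bond, and N7 still holds its hydrogen. In words, the cyano group walks from one ring carbon to its neighbour while the nitrogen lets go of that neighbour.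

At the saddle point the reacting atoms form a ring of four atoms: C1, C2, C9 and N7 are all involved in the one step.

The saddle point and the minima on both sides of it were optimised at B3LYP-D3(BJ)/def2-SVP in the gas phase. Every other level we have is a single point on those structures. That leaves us with plain questions for the whiteboard. How high is the barrier for this cyano shift at the level that found the structures? What does each of the other levels give for the same set of structures? And what do they give for the energy between the two ends of the path?

Before any energy goes on the board, our convention: unless something else is named, an energy here is an electronic energy at B3LYP-D3(BJ)/def2-SVP in the gas phase, and a barrier is counted from the minimum at the reactant end of the path.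

For the barriers, with the saddle point and the minima on both sides kept as optimised at B3LYP-D3(BJ)/def2-SVP, the barrier in electronic energy above the minimum at the reactant end of the path in the gas phase comes to 45.0 kcal/mol at B3LYP-D3(BJ)/def2-SVP, 45.5 kcal/mol at B3LYP/def2-SVP, 49.7 kcal/mol at M06-2X/def2-TZVP and 47.7 kcal/mol at ωB97M-V/def2-TZVP.

Next the reaction energies, in the same order of levels. The level of the optimisation yields a -22.9 kcal/mol reaction energy in electronic energy between the minima at the two ends of the path at B3LYP-D3(BJ)/def2-SVP in the gas phase. Leaving the dispersion term off the name, we get a -22.8 kcal/mol reaction energy in electronic energy between the minima at the two ends of the path at B3LYP/def2-SVP//B3LYP-D3(BJ)/def2-SVP in the gas phase. The third level on our list returns a -20.8 kcal/mol reaction energy in electronic energy between the minima at the two ends of the path at M06-2X/def2-TZVP//B3LYP-D3(BJ)/def2-SVP in the gas phase. From the fourth comes a -22.4 kcal/mol reaction energy in electronic energy between the minima at the two ends of the path at ωB97M-V/def2-TZVP//B3LYP-D3(BJ)/def2-SVP in the gas phase.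

Now we set each barrier against that of the optimisation level, one line per level on the board. To begin, in electronic energy in the gas phase, the change from B3LYP-D3(BJ)/def2-SVP to B3LYP/def2-SVP//B3LYP-D3(BJ)/def2-SVP moves the barrier, counted from the minimum at the reactant end of the path, by 0.6 kcal/mol, which counts as about the same. Then, in electronic energy in the gas phase, the change from B3LYP-D3(BJ)/def2-SVP to M06-2X/def2-TZVP//B3LYP-D3(BJ)/def2-SVP raises the barrier, counted from the minimum at the reactant end of the path, by 4.7 kcal/mol. And for the remaining level, in electronic energy in the gas phase, the change from B3LYP-D3(BJ)/def2-SVP to ωB97M-V/def2-TZVP//B3LYP-D3(BJ)/def2-SVP raises the barrier, counted from the minimum at the reactant end of the path, by 2.7 kcal/mol.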